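`CC(=O)[CH:3]=[N+:1]=[N-:7].C[C:2](CO)=[CH2:9]`

Let us put the bonds on the board. Two bonds have to be made: C3-C9 forms, and N7-C2 forms. No bond of the drawing is cut outright. C9-C2, drawn double in the alkene, drops to a single bond. C3-N1, drawn double in the diazo compound, drops to a single bond as well.

Now the molecules. The diazo ketone is `CC(=O)[CH:3]=[N+:1]=[N-:7]`. C3 carries one hydrogen and the acetyl group, N1 holds the formal positive charge, and N7 at the end of the chain holds the formal negative one. The alkene is `C[C:2](CO)=[CH2:9]`. C2 carries a methyl group and a hydroxymethyl group, while C9 is a plain methylene end. The product is `CC(=O)[C@H:3]1[N:1]=[N:7][C@:2](C)(CO)[CH2:9]1`, a ring of five atoms as drawn, in which C3 and C2 are both stereocentres. The whole change on one line is `CC(=O)[CH:3]=[N+:1]=[N-:7].C[C:2](CO)=[CH2:9]>>CC(=O)[C@H:3]1[N:1]=[N:7][C@:2](C)(CO)[CH2:9]1`.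

So the carbon end of the diazo unit goes to the unsubstituted end of the alkene, and the nitrogen end goes to the substituted carbon. The reacting atoms C3, N1, N7, C2 and C9 form a ring of five atoms at the transition state, and there the carbonyl of the acetyl group lies s-trans to the C3-N1 bond.

What do we want to know? Where on the path does the transition state lie? How far have the two new bonds come there, and does one of them outrun the other? How high is the barrier? Is there any stop on the way?

We need two conventions before we read anything. For the bonds, by bond order is meant the Wiberg bond order in the IAO basis. For the heights, energies are given in electronic energy at B3LYP-D3(BJ)/def2-SVP in the gas phase, unless something else is named, and a barrier is counted from the complex of the two partners.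

We begin with the overall shape of the path, where the path has a single stage. We are therefore looking for one saddle point between the complex and the ring.

At the top we look at the two gaps that have to close, carbon to carbon and nitrogen to carbon. The calculation finds that at 39% of the stretch of the path in which the bonds change the electronic energy at B3LYP-D3(BJ)/def2-SVP in the gas phase is 20.4 kcal/mol above the complex of the two partners, with C3-C9 at 2.21 Å (bond order 0.37), N7-C2 at 2.21 Å (0.32). Which of the two new bonds has come further there? By the computed bond orders, C3-C9 and N7-C2 are about equally far along at the transition state. As for the position of this point, judged by how far the bond changes have come, the transition state is early.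

How high is that, stated as a barrier? The path's own value is a barrier of 20.4 kcal/mol in electronic energy above the complex of the two partners at B3LYP-D3(BJ)/def2-SVP in the gas phase. With single-point energies on the same geometries we get a barrier of 23.0 kcal/mol in electronic energy above the complex of the two partners at ωB97M-V/def2-TZVP//B3LYP-D3(BJ)/def2-SVP in the gas phase.

Past the top we follow each new bond to its own midpoint. On the carbon side, C3-C9 reaches half of its change at 47% of the stretch of the path in which the bonds change. On the nitrogen side, N7-C2 reaches half of its change at 52% of that stretch.

What remains is the product end, where we look at the same two contacts inside the closed ring. There, at 98% of the stretch of the path in which the bonds change the electronic energy at B3LYP-D3(BJ)/def2-SVP in the gas phase is 13.6 kcal/mol below the complex of the two partners, with C3-C9 at 1.58 Å (bond order 0.95), N7-C2 at 1.65 Å (0.87).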